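`C[N-:5][N+:3]#[C:4]C(F)(F)F.NC(=O)[CH:2]=[CH2:1]`

Which bonds have to be made and broken when this nitrile imine meets this alkene, and how high is the barrier?

Two bonds have to be made, C4-C1 and N5-C2, and the labels on the reacting atoms show where they go: `C[N-:5][N+:3]#[C:4]C(F)(F)F.NC(=O)[CH:2]=[CH2:1]>>C[N:5]1[N:3]=[C:4](C(F)(F)F)[CH2:1][C@@H:2]1C(N)=O`. As drawn, from left to right, this step is a 1,3-dipolar cycloaddition of a nitrile imine to an alkene.

Take the nitrile imine first. Its chain runs from a methyl group on N5 through N3 to C4. N5 carries the formal negative charge and N3 the formal positive charge, and N3 is joined to C4 by a triple bond. C4 bears a trifluoromethyl group.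

The alkene is a chain of three carbons that ends in a primary amide. C1 is a methylene end, doubly bonded to C2, and C2 bears one hydrogen and the amide group.

Now the changes. C4 bonds to C1, and N5 bonds to C2. The C1-C2 double bond drops to a single bond, and the C4-N3 triple bond becomes a double bond. As drawn, no bond breaks outright: these two pairs of atoms stay joined. Of the two alkene carbons, the methylene end C1 takes C4 and the amide-bearing C2 takes N5, so the amide group ends up next to N5.

What is new in the product is a ring of five atoms, closed by C4-C1 and N5-C2, with no formal charge left. C2 is now a stereocentre, and C4 keeps its trifluoromethyl group beside the double bond to N3.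

On geometries from B3LYP-D3(BJ)/def2-SVP throughout: electronic energies in the gas phase, with barriers from the complex of the two partners. At B3LYP-D3(BJ)/def2-SVP the saddle point lies 1.3 kcal/mol below the separated molecules and above the complex to which they first bind, 8.6 kcal/mol below them: the barriers here count from that complex. One caution: in a basis of this size each partner borrows the other's basis functions once the two are close, which lowers the complex and the transition state by a few kcal/mol against the separated molecules (basis-set superposition). Between B3LYP-D3(BJ)/def2-SVP and ωB97M-V/def2-TZVP this step's barrier moves by +1.2 kcal/mol: from 7.3 kcal/mol to 8.5 kcal/mol. For that change the class's median is +1.8 kcal/mol over 285 steps computed alike; eight of ten lie between +0.5 kcal/mol and +3.1 kcal/mol; this step lies inside that span. A next step of this class computed alike: its barrier at B3LYP-D3(BJ)/def2-SVP plus the class's median, give or take 1.3 kcal/mol, is what to expect at ωB97M-V/def2-TZVP: it held in eight of ten or more of these steps. On this step itself 7.3 kcal/mol with the median added gives 9.1 kcal/mol, 0.6 kcal/mol from the 8.5 kcal/mol at ωB97M-V/def2-TZVP: within that allowance; taken as it is, the barrier at B3LYP-D3(BJ)/def2-SVP misses that at ωB97M-V/def2-TZVP by 1.2 kcal/mol; this step is one of the 285 steps counted.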